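`C[C:1]#[N+:2][S-:5].FC(F)(F)[C:9]#[CH:4]>>C[c:1]1[n:2][s:5][cH:4][c:9]1C(F)(F)F`

`CC(C)(C)[C:1]#[N+:2][S-:5].FC(F)(F)[C:9]#[CH:4]>>CC(C)(C)[c:1]1[n:2][s:5][cH:4][c:9]1C(F)(F)F`

As drawn, from left to right, either reaction is a 1,3-dipolar cycloaddition of a nitrile sulfide to an alkyne.

Single change between the two structures: the group on C1 is methyl in the methyl member and tert-butyl in the tert-butyl member. Nothing else in the drawings differs. That group sits directly on a reacting atom: C1 is one end of a new bond. Each nitrile sulfide is a three-atom chain, C1, N2, S5, with C1 triple-bonded to N2, a formal plus charge on N2 and a formal minus charge on S5. The alkyne is the same molecule in both members: C9 and C4 are triple-bonded, C4 carries hydrogen and C9 carries the trifluoromethyl group. Two bonds form in both members: C1-C9 and S5-C4. No bond breaks as drawn; C1-N2 and C9-C4 stay in place, triple in the reactants and part of the ring in the products. The products are isothiazoles, five-membered rings running C1, N2, S5, C4, C9 and back to C1. Each has the trifluoromethyl group on C9 and hydrogen on C4. On C1, the methyl member's product has its methyl group and the tert-butyl member's product its tert-butyl group.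

No structure is optimised anew for either level: the geometries are those of B3LYP-D3(BJ)/def2-SVP; every barrier below is an electronic energy in the gas phase; two barriers that lie 1.0 kcal/mol or less apart count as too close to call; the two barriers have one kind of zero: the separated molecules. For the methyl member the barrier at M06-2X/def2-TZVP is 6.9 kcal/mol, for the tert-butyl member it is 9.5 kcal/mol; the methyl member's is the lower by 2.6 kcal/mol. At ωB97M-V/def2-TZVP the barrier is 5.8 kcal/mol for the methyl member and 7.9 kcal/mol for the tert-butyl member, a gap of 2.1 kcal/mol with the methyl member as the lower. From M06-2X/def2-TZVP to ωB97M-V/def2-TZVP the methyl member's barrier moves by -1.1 kcal/mol and the tert-butyl member's by -1.6 kcal/mol; the gap, the tert-butyl member's barrier less the methyl member's, goes from +2.6 kcal/mol to +2.1 kcal/mol: a move of 0.5 kcal/mol. Among 363 counted pairs that 281 reactions of the class form, a gap moves by 0.1 kcal/mol in the median where a barrier moves by 1.9 kcal/mol (sizes alone), and by 0.4 kcal/mol or less in eight pairs of ten; where the gap is called at M06-2X/def2-TZVP, in 131 pairs, the order holds at ωB97M-V/def2-TZVP in 108, turns in none and is too close to call in 23; the count holds this pair too. As for a further pair of this class, the gap at ωB97M-V/def2-TZVP is usually found within 0.4 kcal/mol of the gap at M06-2X/def2-TZVP; a single barrier is another matter: its median move, 1.9 kcal/mol, is at least twice the gap's, 0.1 kcal/mol; these numbers are on the change of level alone, not on how true either level is. The gap of this pair moves by 0.5 kcal/mol, which lies beyond the 0.4 kcal/mol of eight in ten; the methyl member has the lower barrier at M06-2X/def2-TZVP and at ωB97M-V/def2-TZVP alike: the order holds.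

How often such an estimate holds was counted on some computed cases of the class; for further cases it may hold less often.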